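`[N-:7]=[N+:6]=[O:3].COC(OC)[C:5]1=[CH:1]CCC1`

Student: Which of all these numbers is the barrier for this step?

Start with the drawing. C5 and C1 are the two ends of the double bond in a five-membered carbon ring. C5 carries the dimethoxymethyl group and C1 carries one hydrogen. In nitrous oxide, N6 stands in the middle, with O3 at one end and N7 at the other. The reaction as drawn is `[N-:7]=[N+:6]=[O:3].COC(OC)[C:5]1=[CH:1]CCC1>>COC(OC)[C@@:5]12CCC[C@@H:1]1[N:7]=[N:6][O:3]2`. As drawn, from left to right, this step is a 1,3-dipolar cycloaddition of nitrous oxide to an alkene. Two bonds form: O3-C5 and N7-C1. C5-C1 drops to a single bond and O3-N6 drops to a single bond. A new ring of five atoms closes onto the old one.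

The forecaster reasoned that nitrous oxide would be a reluctant partner for an ordinary alkene. It expected a strong bend at the central nitrogen to cost much distortion energy. The forecaster judged that the group on C5 would offer little electronic help. It expected the substitution at the double bond to push the barrier a little above that of a bare alkene. The forecaster reasoned that the new bonds should outweigh what the two reactants give up. It expected the step to release energy in moderation, since the new ring should be a weak, high-energy heterocycle.

The setting, unless another is named: electronic energy, ωB97M-V/def2-TZVP//B3LYP-D3(BJ)/def2-SVP, the gas phase, with a barrier measured from the separated molecules. The calculation gives a barrier of 25.3 kcal/mol in electronic energy above the separated molecules at ωB97M-V/def2-TZVP//B3LYP-D3(BJ)/def2-SVP in the gas phase. The blind forecast of 31.0 kcal/mol for the barrier in electronic energy above the separated molecules at ωB97M-V/def2-TZVP//B3LYP-D3(BJ)/def2-SVP in the gas phase proved 5.7 kcal/mol too high.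

Now change the kind of energy. The next kind brings a barrier of 26.3 kcal/mol in electronic energy with zero-point energy above the separated molecules at ωB97M-V/def2-TZVP//B3LYP-D3(BJ)/def2-SVP in the gas phase. After it comes a barrier of 25.5 kcal/mol in enthalpy above the separated molecules at ωB97M-V/def2-TZVP//B3LYP-D3(BJ)/def2-SVP in the gas phase. Free energy then brings a barrier of 37.9 kcal/mol in free energy (harmonic, 1 atm) above the separated molecules at ωB97M-V/def2-TZVP//B3LYP-D3(BJ)/def2-SVP in the gas phase.

The treatment of low modes after Grimme gives each vibration an entropy between that of a harmonic oscillator and that of a free rotor, closer to the rotor the softer the vibration, while zero-point energy and enthalpy stay harmonic. With that treatment the saddle point stands at a barrier of 38.0 kcal/mol in free energy (low modes after Grimme, 1 atm) above the separated molecules at ωB97M-V/def2-TZVP//B3LYP-D3(BJ)/def2-SVP in the gas phase.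

The standard state can change as well. The harmonic treatment then yields a barrier of 36.0 kcal/mol in free energy (harmonic, 1 M) above the separated molecules at ωB97M-V/def2-TZVP//B3LYP-D3(BJ)/def2-SVP in the gas phase. The low-mode treatment yields a barrier of 36.1 kcal/mol in free energy (low modes after Grimme, 1 M) above the separated molecules at ωB97M-V/def2-TZVP//B3LYP-D3(BJ)/def2-SVP in the gas phase.

There is also a second place to start the count, the complex that the two partners form. From there the calculation places a barrier of 29.8 kcal/mol in electronic energy above the complex of the two partners at ωB97M-V/def2-TZVP//B3LYP-D3(BJ)/def2-SVP in the gas phase. The same start in free energy yields a barrier of 32.9 kcal/mol in free energy (harmonic, 1 M) above the complex of the two partners at ωB97M-V/def2-TZVP//B3LYP-D3(BJ)/def2-SVP in the gas phase.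

Now for where the step leads. The path has a reaction energy of -12.4 kcal/mol in electronic energy between the minima at the two ends of the path at ωB97M-V/def2-TZVP//B3LYP-D3(BJ)/def2-SVP in the gas phase. The same minima have a reaction energy of -6.4 kcal/mol in electronic energy between the minima at the two ends of the path at B3LYP-D3(BJ)/def2-SVP in the gas phase. The step has a reaction energy of -18.4 kcal/mol in electronic energy between the separate, relaxed molecules of the two sides at ωB97M-V/def2-TZVP//B3LYP-D3(BJ)/def2-SVP in the gas phase. The blind forecast of -15.0 kcal/mol for the reaction energy in electronic energy between the separate, relaxed molecules of the two sides at ωB97M-V/def2-TZVP//B3LYP-D3(BJ)/def2-SVP in the gas phase proved 3.4 kcal/mol too high.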